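`F/[CH:1]=[CH:4]/[CH:5]=[CH2:2].COC(=O)[C:8](F)=[CH2:9]>>COC(=O)[C@:8]1(F)[C@H:1](F)[CH:4]=[CH:5][CH2:2][CH2:9]1`

`F/[CH:1]=[CH:4]/[CH:5]=[CH2:2].COC(=O)[C:8](CO)=[CH2:9]>>COC(=O)[C@@:8]1(CO)[C@@H:1](F)[CH:4]=[CH:5][CH2:2][CH2:9]1`

The two reactions drawn here belong to one class: read from left to right, each is a Diels-Alder reaction.

Both the fluoro member and the hydroxymethyl member use the same diene, a chain of four carbons in which C1 carries a fluorine atom, C2 is a terminal methylene, and the double bonds C4-C1 and C2-C5 are linked through the single bond C5-C4. The partner in each case is an alkene with its double bond at C9-C8, where C9 is a terminal methylene and C8 bears a methyl ester group. Two bonds form in both reactions: C2-C9 and C1-C8. The double bonds C4-C1, C2-C5 and C9-C8 each drop to a single bond, C5-C4 rises to a double bond, and no bond breaks outright. The one group that differs stands on C8: a fluorine atom in the fluoro member, and in the hydroxymethyl member a hydroxymethyl group joined through its methylene carbon. This group therefore sits directly on a reacting atom, one end of the new C1-C8 bond. Each product is a cyclohexene, a six-membered carbon ring made up of C1, C4, C5, C2, C9 and C8, with its one ring double bond at C5-C4. C1 and C8, neighbours in the ring, are its two stereocentres.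

One set of geometries, from B3LYP-D3(BJ)/def2-SVP, serves both kinds of energy, and the harmonic frequencies come from there too; the two barriers have the same kind of zero: the separated molecules; gaps of 1.0 kcal/mol or less are left uncalled; the barriers are given at B3LYP-D3(BJ)/def2-SVP, in the gas phase, all of them; for the free energies every molecule counts as an ideal gas at 1 atm and 298.15 K; from two separated molecules a barrier in free energy also counts the free motion that is lost when the two move as one at the saddle point, which the electronic energy leaves out. The barriers in electronic energy are 10.6 kcal/mol for the fluoro member and 7.5 kcal/mol for the hydroxymethyl member; the gap is 3.1 kcal/mol, and the lower barrier is the hydroxymethyl member's. In free energy the barrier is 25.7 kcal/mol for the fluoro member and 23.2 kcal/mol for the hydroxymethyl member; between the two lies a gap of 2.5 kcal/mol, the hydroxymethyl member being the lower. The barriers move by +15.1 kcal/mol for the fluoro member and by +15.7 kcal/mol for the hydroxymethyl member between electronic energy and free energy: the gap (the hydroxymethyl member's barrier less the fluoro member's) goes from -3.1 kcal/mol to -2.5 kcal/mol and so moves by 0.6 kcal/mol. With 3,505 pairs of 3,749 reactions of this class counted, 15.0 kcal/mol is the median size of a barrier's move and 0.3 kcal/mol that of a gap's; eight of ten gaps move by 0.7 kcal/mol or less; the order that is called in electronic energy, in 2,051 pairs, stands in free energy in 1,832, is turned round in 1 and is too close to call in 218; this pair is one of those counted. If a further pair of this class is in question, carry the gap over from electronic energy to free energy unchanged and allow 0.7 kcal/mol, which covers eight cases of ten; a barrier by itself moves by 15.0 kcal/mol in the median, at least twice as far as a gap (0.3 kcal/mol); what is counted is what the change of the kind of energy does to a pair's gap, not the error of the harmonic treatment. Here the gap moves by 0.6 kcal/mol, which is within the allowance of 0.7 kcal/mol; the pair's order holds: the hydroxymethyl member has the lower barrier in electronic energy and in free energy.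

How often such an estimate holds was counted on some computed cases of the class; for further cases it may hold less often.

B3LYP-D3(BJ)/def2-SVP puts the electronic barriers too low: on the same geometries ωB97M-V/def2-TZVP gives 18.7 kcal/mol for the fluoro member and 17.0 kcal/mol for the hydroxymethyl member.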